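The first thought of a forecaster handed the drawing `[CH:7]#[CH:9].C[BH:6]C>>C[B:6](C)[CH:7]=[CH2:9]` would go to the empty orbital on boron, which should accept density from the pi system of the triple bond. The step drawn here, read from left to right, is a hydroboration of an alkyne by a free monomeric borane, boron and hydrogen adding to one side over four centres. Partner A is `[CH:7]#[CH:9]`, which bears C7 and C9, and partner B is `C[BH:6]C`, which bears H6 and B6. Partner A carries one hydrogen on each carbon, and partner B carries two methyl groups and one hydrogen on boron. Two bonds form, C7-B6 and C9-H6, and one breaks, B6-H6, while C7-C9 is drawn triple on the left and double on the right. In the product, boron sits on C7 and the former H6 sits on C9.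

The forecaster pictured a four-centre cyclic transition state with boron bonding to C7 and H6 migrating to C9. The forecaster reasoned that boron-to-carbon bonding would lead and that the hydride shift would lag. The two methyl groups were thought to donate weakly into the empty boron orbital and to weaken its Lewis acidity. The tighter pi bond of an alkyne should cost a little as well. From these costs the forecaster inferred a clearly positive barrier above the separated molecules. The forecaster expected B6-H6 to be stretched only modestly at the transition state. C9-H6 should still be long there, since the hydride would not yet have arrived. The carbon-boron bond should be partially formed at that point, and the hydrogen transfer should not. The forecaster concluded that this would be an early transition state.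

In the calculation the saddle point has a single imaginary frequency of 306i cm-1, and the path runs in one stage. The lengths of the reacting bonds are the natural place to begin. The path opens with B6-H6 measuring 1.22 Å at the reactant end of the path and reaches B6-H6 measuring 1.24 Å at the transition state. The forecast of 1.32 Å for B6-H6 was 0.08 Å too long, which counts as a hit. The same saddle point holds C9-H6 measuring 1.91 Å. The forecast of 1.55 Å for C9-H6 was 0.36 Å too short. The path ends with C9-H6 measuring 1.10 Å at the product end of the path, and the other new bond runs from C7-B6 measuring 1.81 Å at the transition state to C7-B6 measuring 1.57 Å at the product end of the path.

The energy of the step comes next. Energies are given in electronic energy at PBE0-D3(BJ)/def2-SVP//B3LYP-D3(BJ)/def2-SVP in the gas phase, unless something else is named, and a barrier is counted from the separated molecules. The whole step has a reaction energy of -60.3 kcal/mol in electronic energy between the separate, relaxed molecules of the two sides at PBE0-D3(BJ)/def2-SVP//B3LYP-D3(BJ)/def2-SVP in the gas phase. The saddle point shows a barrier in electronic energy above the complex of the two partners at PBE0-D3(BJ)/def2-SVP//B3LYP-D3(BJ)/def2-SVP in the gas phase that comes to -0.3 kcal/mol. Beside it stands a barrier in electronic energy above the separated molecules at PBE0-D3(BJ)/def2-SVP//B3LYP-D3(BJ)/def2-SVP in the gas phase that comes to -3.4 kcal/mol, and the blind forecast of 10.0 kcal/mol for the barrier in electronic energy above the separated molecules at PBE0-D3(BJ)/def2-SVP//B3LYP-D3(BJ)/def2-SVP in the gas phase was 13.4 kcal/mol too high. Keep basis-set superposition in mind: with a double-zeta basis, partners that sit close use each other's basis functions, so the complex and the saddle point both come out a few kcal/mol too low relative to the separated molecules.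

The bond orders are of Wiberg's kind, in the IAO basis and the charges are IAO charges, at B3LYP-D3(BJ)/def2-SVP. Which way has charge moved at the saddle point? Partner A offers the HOMO of partner A at -8.0 eV at B3LYP-D3(BJ)/def2-SVP, and partner B offers the LUMO of partner B at -0.7 eV at B3LYP-D3(BJ)/def2-SVP. The gap from the HOMO of partner A to the LUMO of partner B at B3LYP-D3(BJ)/def2-SVP, 7.3 eV, is smaller than the gap from the HOMO of partner B to the LUMO of partner A at B3LYP-D3(BJ)/def2-SVP, 9.3 eV. Partner A has given up 0.23 e of charge at the transition state, and partner B has taken up 0.23 e of charge at the transition state. On boron, the path opens with B6 with a charge of 0.21 e at the reactant end of the path and reaches B6 with a charge of 0.03 e at the transition state. The migrating hydrogen opens with H6 with a charge of -0.02 e at the reactant end of the path and reaches H6 with a charge of 0.03 e at the transition state.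

The state of the bonds remains to be read. The reacting bonds show C7-B6 with a bond order of 0.51, C9-H6 with a bond order of 0.10 and B6-H6 with a bond order of 0.79. The carbon pair has C7-C9 with a bond order of 2.41. The motion across the saddle point divides as well: C9-H6 makes up 77% of the stretching of the three forming and breaking bonds in the imaginary mode, and C7-B6 makes up 22% of the stretching of the three forming and breaking bonds in the imaginary mode. As for progress, C7-B6 has made 46% of its change in bond order at the transition state, C9-H6 has made 11% of its change in bond order and B6-H6 has made 18% of its change in bond order. The three forming and breaking bonds have made 25% of their change in bond order on average. The blind forecast that the transition state would be early holds: the saddle point is early. With the geometries unchanged, a better level, ωB97M-V/def2-TZVP, gives this step a barrier of 6.6 kcal/mol above the complex of the two partners and a reaction energy of -51.6 kcal/mol.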